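Let us put both molecules on the board: the diene `C/[CH:3]=[CH:8]/[CH:9]=[CH2:2]` and the dienophile `O=C[C:4](F)=[CH2:1]`. All four paths we want to discuss start from this same pair. Reading the labels, C2 and C3 are the two ends of the diene, and C3 carries the methyl group. C8 and C9 are the diene's two inner carbons. C1 and C4 are the two ends of the dienophile's double bond, and C4 carries both the fluorine and the formyl group.

Now the fork, which has two layers. The ortho pairing is drawn in `C/[CH:3]=[CH:8]/[CH:9]=[CH2:2].O=C[C:4](F)=[CH2:1]>>C[C@H:3]1[CH:8]=[CH:9][CH2:2][CH2:1][C@@:4]1(F)C=O`: C2-C1 forms, and C3-C4 forms in the same step. The meta pairing, drawn in `C/[CH:3]=[CH:8]/[CH:9]=[CH2:2].O=C[C:4](F)=[CH2:1]>>C[C@H:3]1[CH:8]=[CH:9][CH2:2][C@:4](F)(C=O)[CH2:1]1`, joins the same four atoms the other way round: C2-C4 forms and C3-C1 forms. Each pairing then splits again by name, endo or exo. The reference group is formyl: on endo it points towards the diene's two inner carbons, on exo away from them.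

That gives us four names, each with its own product: endo ortho gives `C[C@H:3]1[CH:8]=[CH:9][CH2:2][CH2:1][C@@:4]1(F)C=O`, exo meta gives `C[C@H:3]1[CH:8]=[CH:9][CH2:2][C@:4](F)(C=O)[CH2:1]1`, endo meta gives `C[C@@H:3]1[CH:8]=[CH:9][CH2:2][C@:4](F)(C=O)[CH2:1]1` and exo ortho gives `C[C@@H:3]1[CH:8]=[CH:9][CH2:2][CH2:1][C@@:4]1(F)C=O`. Each product holds a six-membered ring. In each of them C9-C8 rises to a double bond, while C2-C9, C8-C3 and C1-C4 drop to single bonds.

So what is open? How long are the two new bonds at each transition state? Which of the two has come further? How high is each barrier, counted from the same starting pair? And can we separate ortho from meta, or endo from exo?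

Let us fix our terms before we look at the saddle points. By bond order is meant the Wiberg bond order in the IAO basis, by charge the IAO charge, at B3LYP-D3(BJ)/def2-SVP.

We take the paths in turn, in the order we named them. The optimised structure shows C2-C1 at 2.03 Å and C3-C4 at 2.60 Å at the transition state of the endo ortho path. Next comes C2-C4 at 2.46 Å and C3-C1 at 2.08 Å at the transition state of the exo meta path. Then we read C2-C4 at 2.47 Å and C3-C1 at 2.08 Å at the transition state of the endo meta path, and then C2-C1 at 2.02 Å and C3-C4 at 2.65 Å at the transition state of the exo ortho path.

Now the heights. What follows is electronic energy at ωB97M-V/def2-TZVP on geometries from B3LYP-D3(BJ)/def2-SVP in the gas phase, with each barrier counted from the separated molecules, wherever nothing else is named. We begin with a 16.5 kcal/mol barrier in electronic energy above the separated molecules at ωB97M-V/def2-TZVP//B3LYP-D3(BJ)/def2-SVP in the gas phase on the endo ortho path. The calculation finds a 17.5 kcal/mol barrier in electronic energy above the separated molecules at ωB97M-V/def2-TZVP//B3LYP-D3(BJ)/def2-SVP in the gas phase on the exo meta path. Next on the board goes a 17.4 kcal/mol barrier in electronic energy above the separated molecules at ωB97M-V/def2-TZVP//B3LYP-D3(BJ)/def2-SVP in the gas phase on the endo meta path. And we write down a 17.7 kcal/mol barrier in electronic energy above the separated molecules at ωB97M-V/def2-TZVP//B3LYP-D3(BJ)/def2-SVP in the gas phase on the exo ortho path.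

Let us set the two endo paths side by side. The barrier in electronic energy above the separated molecules at ωB97M-V/def2-TZVP//B3LYP-D3(BJ)/def2-SVP in the gas phase of the endo meta path and that of the endo ortho path lie 0.9 kcal/mol apart, which counts as about the same. The endo ortho path and the endo meta path lie too close to name a winner. Over all four names we have a range of 1.2 kcal/mol between the lowest and the highest value of the barrier in electronic energy above the separated molecules at ωB97M-V/def2-TZVP//B3LYP-D3(BJ)/def2-SVP in the gas phase in the series. What about the exo pair? The barrier in electronic energy above the separated molecules at ωB97M-V/def2-TZVP//B3LYP-D3(BJ)/def2-SVP in the gas phase on the exo ortho path, 17.7 kcal/mol, and that on the exo meta path, 17.5 kcal/mol, are about the same. And the two ortho paths? Going from the exo ortho path to the endo ortho path lowers the barrier in electronic energy above the separated molecules at ωB97M-V/def2-TZVP//B3LYP-D3(BJ)/def2-SVP in the gas phase by 1.2 kcal/mol, from 17.7 kcal/mol to 16.5 kcal/mol.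

Back to the structures, one question at a time. Which new bond has come further in the ortho pairing? At the transition state of the endo ortho path, C3-C4 is less advanced than C2-C1, and at the transition state of the exo ortho path, C3-C4 is less advanced than C2-C1. And in the meta pairing? At the transition state of the exo meta path, C3-C1 is further along than C2-C4, and at the transition state of the endo meta path, C3-C1 is further along than C2-C4. Where along the path do these saddle points stand? The transition state is early in all four paths.

What charges do the dienophile's two ends carry? For the ortho pairing we read -0.27 e on C1 at the transition state of the endo ortho path and 0.21 e on C4. Beside them we write -0.29 e on C1 at the transition state of the endo meta path and 0.23 e on C4.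

Finally, the two ends of each path. The calculation has a reaction energy on the endo ortho path of -46.2 kcal/mol in electronic energy between the separate, relaxed molecules of the two sides at ωB97M-V/def2-TZVP//B3LYP-D3(BJ)/def2-SVP in the gas phase, and next to it a reaction energy on the exo meta path of -47.0 kcal/mol in electronic energy between the separate, relaxed molecules of the two sides at ωB97M-V/def2-TZVP//B3LYP-D3(BJ)/def2-SVP in the gas phase. The remaining two entries are a reaction energy on the endo meta path of -48.0 kcal/mol in electronic energy between the separate, relaxed molecules of the two sides at ωB97M-V/def2-TZVP//B3LYP-D3(BJ)/def2-SVP in the gas phase and a reaction energy on the exo ortho path of -47.9 kcal/mol in electronic energy between the separate, relaxed molecules of the two sides at ωB97M-V/def2-TZVP//B3LYP-D3(BJ)/def2-SVP in the gas phase.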